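Take the two ketones `CCOC(=O)[C:8]1=[C:4](C(F)(F)F)[C@H:7]2CC[C@@H:6]1[C:3]2=[O:1]` and `CC(=O)OC[C:8]1=[C:4](C(F)(F)F)[C@H:7]2CC[C@@H:6]1[C:3]2=[O:1]`. In both, the carbonyl carbon C3 is a one-carbon bridge joined to C6 and C7, and a double bond runs between C4 and C8. The trifluoromethyl group sits on C4, next to C7. The group that varies sits on C8, next to C6.

What has to happen? C7-C3 and C6-C3 break, C3 leaves with O1 as carbon monoxide, and the ring remains as a diene, `CCOC(=O)C1=CCCC=C1C(F)(F)F` for the ethoxycarbonyl member.

So what did the change on C8 amount to? In the ethoxycarbonyl member the ester carbonyl carbon is bonded directly to C8. In the acetoxymethyl member a methylene carbon stands between C8 and the ester oxygen.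

What would you expect from these structures? The forecaster reasoned that the transition state should already have diene character and should benefit from anything that stabilizes the spreading pi system. The forecaster thought that the acetoxymethyl group could not conjugate with that system. The forecaster expected the ethoxycarbonyl carbonyl to conjugate with it and to gain stabilization as the bonds to C3 broke. The forecaster judged that the trifluoromethyl group would push the ester somewhat out of plane and that this would limit the effect. The forecaster concluded that the ethoxycarbonyl member would have the lower barrier.

The level is ωB97M-V/def2-TZVP//B3LYP-D3(BJ)/def2-SVP in the gas phase and the energies are given in electronic energy, unless something else is named; a barrier is counted from the reactant at its lowest located minimum. The blind forecast that the ethoxycarbonyl member would have the lower barrier holds: the barrier in electronic energy above the reactant at its lowest located minimum at ωB97M-V/def2-TZVP//B3LYP-D3(BJ)/def2-SVP in the gas phase for the acetoxymethyl member, 37.3 kcal/mol, is higher than that for the ethoxycarbonyl member, 35.0 kcal/mol. On the size of the gap, the blind forecast of 1.5 kcal/mol for the gap by which the ethoxycarbonyl member would lie below the other, both barriers taken in electronic energy above the reactant at its lowest located minimum at ωB97M-V/def2-TZVP//B3LYP-D3(BJ)/def2-SVP in the gas phase, came out 0.8 kcal/mol too small, which counts as a hit.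

What does the change on C8 do to the barrier, from member to member? The barrier in electronic energy above the reactant at its lowest located minimum at ωB97M-V/def2-TZVP//B3LYP-D3(BJ)/def2-SVP in the gas phase of the ethoxycarbonyl member lies 2.3 kcal/mol below that of the acetoxymethyl member.

Now look at the two transition states. By bond order is meant the Wiberg bond order in the IAO basis, at B3LYP-D3(BJ)/def2-SVP. Begin at C6, the atom next to C8. The two members are about the same in the mean share of their change in bond order that the two breaking bonds have made, the share of its change in bond order that C6-C3 has made and the synchronicity, all at the transition state.

Across the bridge you come to C7. The share of its change in bond order that C7-C3 has made at the transition state of the acetoxymethyl member, 55%, is smaller than that at the transition state of the ethoxycarbonyl member, 61%.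

How do the two breaking bonds stand within the acetoxymethyl member? At the transition state of the acetoxymethyl member, C6-C3 and C7-C3 are about equally far along.

And where on the path does the saddle point lie? The transition state is central in both members.

Where does the step end? The reaction energy in electronic energy between the separate, relaxed molecules of the two sides at ωB97M-V/def2-TZVP//B3LYP-D3(BJ)/def2-SVP in the gas phase for the ethoxycarbonyl member, 5.8 kcal/mol, is lower than that for the acetoxymethyl member, 8.0 kcal/mol.

Finally, turn to the level of the geometries: the barrier in electronic energy above the reactant at its lowest located minimum at B3LYP-D3(BJ)/def2-SVP in the gas phase for the ethoxycarbonyl member, 32.0 kcal/mol, is lower than that for the acetoxymethyl member, 34.8 kcal/mol.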